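Bonds to make and break, labels from `O=[N+]([O-])c1cccc([C:1]#[CH:9])c1.C[S:5][OH:6]>>C[S@:5](/[CH:9]=[CH:1]/c1cccc([N+](=O)[O-])c1)=[O:6]`: C1-H6 and C9-S5 are new, O6-H6 is lost, and H6 passes from O6 to C1. The step drawn here, read from left to right, is a syn addition of a sulfenic acid to an alkyne over five centres, giving the vinyl sulfoxide. Left side, two molecules. The alkyne has C1 and C9 joined by a triple bond; C9 carries its own hydrogen, and C1 carries a benzene ring with a nitro group meta to the alkyne. The sulfenic acid is a methyl group on S5, with S5 singly bonded to O6 and O6 carrying H6. Right side, one molecule, the vinyl sulfoxide. C1-C9 is drawn as a double bond there. C9 holds S5 and its own hydrogen; C1 holds the ring and the former H6. Across that double bond S5 and the ring are drawn trans, the E alkene, which puts H6 and S5 cis. S5 carries three atoms: the methyl carbon, C9 and O6, with the sulfur-oxygen bond drawn double on this side. S5 is drawn with a defined configuration, a stereocentre in the product. The five centres are C1, C9, S5, O6 and H6. Each reaction energy is taken between the separate, relaxed molecules of the two sides; the energies are electronic, in the gas phase; the two levels differ in how the energy is computed, not in the structures: the geometries are those of B3LYP-D3(BJ)/def2-SVP. From B3LYP-D3(BJ)/def2-SVP to B3LYP-D3(BJ)/def2-TZVP this step's reaction energy goes from -27.1 kcal/mol to -33.5 kcal/mol; the shift is -6.4 kcal/mol. In this class, with 289 steps counted, the shift has its median at -5.9 kcal/mol; -6.6 kcal/mol to -4.5 kcal/mol holds eight of ten; among those counted, this step lies inside that span. As to a further step of the class, the estimate of the reaction energy at B3LYP-D3(BJ)/def2-TZVP is the value at B3LYP-D3(BJ)/def2-SVP less 5.9 kcal/mol, with a margin of 1.4 kcal/mol (how far that span reaches from its median); it is the shift's spread that the margin measures: how near either level comes to the true value is another matter. On this step: -27.1 kcal/mol less 5.9 kcal/mol gives -33.0 kcal/mol; at B3LYP-D3(BJ)/def2-TZVP the calculation gives -33.5 kcal/mol, 0.5 kcal/mol away, inside the margin.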